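How much does the barrier of this reaction depend on the level of theory?

Let us look at the drawing before any number: `C/[CH:2]=[CH:6]/[CH:4]=[CH2:3].Fc1cccc([CH:1]=[O:7])c1>>C[C@H:2]1[CH:6]=[CH:4][CH2:3][O:7][C@H:1]1c1cccc(F)c1`. On the diene, C2 carries the methyl group, and C3 is the bare methylene end. On the aldehyde, C1 carries the benzene ring with its fluorine atom, and O7 is the carbonyl oxygen. Two bonds form, C2-C1 and C3-O7. The drawn product has a six-membered ring that holds the oxygen, and the methyl group and the benzene ring stand on neighbouring ring carbons, C2 and C1. C1-O7 drops to a single bond. C2-C6 drops to a single bond, as does C4-C3, and C6-C4 rises to a double bond.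

The step drawn here, read from left to right, is a hetero-Diels-Alder reaction of a diene with a heterodienophile.

The saddle point of this step was optimised at B3LYP-D3(BJ)/def2-SVP, and there the reacting atoms form a ring of six atoms, in the endo shape. The minima on both sides were optimised at that level as well. Every other level is a single point on those structures.

That leaves two open questions. What does a move to B3LYP-D3(BJ)/def2-TZVP do to the barrier? And what does a move to PBE0-D3(BJ)/def2-TZVP do to it?

Before any number: what follows is electronic energy at B3LYP-D3(BJ)/def2-SVP in the gas phase, with each barrier counted from the separated molecules, wherever nothing else is named. Take the change of basis set: going from B3LYP-D3(BJ)/def2-SVP to B3LYP-D3(BJ)/def2-TZVP//B3LYP-D3(BJ)/def2-SVP, in electronic energy in the gas phase, raises the barrier, counted from the separated molecules, by 3.9 kcal/mol. Now the other single-point level: going from B3LYP-D3(BJ)/def2-SVP to PBE0-D3(BJ)/def2-TZVP//B3LYP-D3(BJ)/def2-SVP, in electronic energy in the gas phase, moves the barrier, counted from the separated molecules, by 0.6 kcal/mol: the two values count as about the same.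

Now for the barriers themselves. Level after level on the same structures (the saddle point and the minima on both sides, from B3LYP-D3(BJ)/def2-SVP), the barrier in electronic energy above the separated molecules in the gas phase reads 20.1 kcal/mol at B3LYP-D3(BJ)/def2-SVP, 24.0 kcal/mol at B3LYP-D3(BJ)/def2-TZVP and 20.7 kcal/mol at PBE0-D3(BJ)/def2-TZVP.

What about the energy of the whole step, product against reactants? The step as drawn carries a reaction energy of -21.0 kcal/mol at B3LYP-D3(BJ)/def2-SVP in the gas phase, in electronic energy, between the separate, relaxed molecules of the two sides. Next in the order of levels stands a reaction energy of -14.3 kcal/mol at B3LYP-D3(BJ)/def2-TZVP//B3LYP-D3(BJ)/def2-SVP in the gas phase, in electronic energy, between the separate, relaxed molecules of the two sides. The third level brings a reaction energy of -24.6 kcal/mol at PBE0-D3(BJ)/def2-TZVP//B3LYP-D3(BJ)/def2-SVP in the gas phase, in electronic energy, between the separate, relaxed molecules of the two sides.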